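What sits on the atoms that take part? The reactant `C[Si](C)(C)[C@H:4]1[CH2:3][CH:1]=[N:9]1` carries a trimethylsilyl group on C4, joined there through silicon, and C4 also holds one hydrogen. Its neighbour C3 is a methylene carbon with two hydrogens. C1 holds one hydrogen and a double bond to N9, and N9 bears no hydrogen.

The step as drawn is `C[Si](C)(C)[C@H:4]1[CH2:3][CH:1]=[N:9]1>>C[Si](C)(C)/[CH:4]=[N:9]\[CH:1]=[CH2:3]`.

As drawn, from left to right, this step is a four-electron ring opening of a 1-azetine.

What does the ring consist of? The reactant has a four-membered ring of three carbons and one nitrogen. Its ring bonds are C3-C4, C3-C1, C1-N9 and N9-C4. C4 is the one stereocentre of the reactant, and the silyl group is its only substituent besides hydrogen.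

Which bond is lost? C3-C4 breaks: this is the single bond between the methylene carbon and the carbon that bears silicon. It is the one bond that breaks in the step, and no bond forms between atoms that were unbonded in the reactant. The ring opens, and the four ring atoms remain linked as a chain in the sequence C4, N9, C1, C3.

What becomes of the three remaining ring bonds? N9-C4 rises to a double bond. C3-C1 rises to a double bond. C1-N9 drops to a single bond.

What is new in the open chain? The product `C[Si](C)(C)/[CH:4]=[N:9]\[CH:1]=[CH2:3]` has no ring and no stereocentre. C3 is now a terminal methylene end, and N9 bears a vinyl group through C1. As drawn, the silyl group and the vinyl group stand on the same side of the N9-C4 double bond.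

Counted from the reactant at its lowest located minimum; in this class one molecule passes through the saddle point; all at B3LYP-D3(BJ)/def2-SVP in the gas phase, the geometries and harmonic frequencies too. Added here is the change in zero-point energy, the energy that a molecule's vibrations keep even at absolute zero. A correction of -1.5 kcal/mol leads from 30.7 kcal/mol in electronic energy to 29.2 kcal/mol with zero-point energy. 329 reactions counted for the class: a median correction of -1.8 kcal/mol, four in five between -2.1 kcal/mol and -1.5 kcal/mol. What to try on a further reaction of the class: take off 1.8 kcal/mol, allow a margin of 0.3 kcal/mol; at least four cases in five stayed inside that. Here: 30.7 kcal/mol less 1.8 kcal/mol leaves 28.9 kcal/mol, against 29.2 kcal/mol computed: 0.3 kcal/mol apart, inside the margin.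

How often such an estimate holds was counted on some computed cases of the class; for further cases it may hold less often.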